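Two bonds form and one breaks in the step `Fc1ccc(cc1)/[N:7]=[CH:2]\C[C@H]1CC(=O)c2c(S1)c(Cl)ccc2O.C1C[N:9](/[CH:10]=[CH:11]\C)[C@H]([C:4]([OH:1])=O)C1>>c1cc(c2S[C@H](CC(=O)c2c1O)C[C@@H:2]([C@@H:11](/[CH:10]=[N+:9]1/CCC[C@H]1[C:4]([O-:1])=O)C)[NH:7]c1ccc(F)cc1)Cl`: C2-C11 and N7-H1 form, and H1-O1 breaks. As drawn, the step is an addition of a proline enamine to an imine. In the substrate, C2 is the imine carbon, doubly bonded to N7, and N7 carries the fluorophenyl ring. In the propanal proline enamine, C11 bears the methyl group, C10 is bonded to the ring nitrogen N9, and H1 is the acid hydrogen on O1 of the carboxylic acid group. C10-C11 falls to a single bond, N9-C10 turns into a double bond, and C2-N7 turns into a single bond. In the product, N9 bears a formal positive charge, O1 bears a formal negative charge, and N7 is an amine nitrogen carrying the former H1.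

How high is the barrier of this step? Is that one number or several, and which kind of energy and which zero belong to a quoted figure? For the figures below, the scale is gas-phase electronic energy, from the separated molecules, if nothing else is said. A neural network potential named OrbMol v2 gave both geometries and energies. In the calculation, the saddle point of the step has a barrier of 4.8 kcal/mol in electronic energy above the separated molecules. The barrier comes from a single initial conformer.

What becomes of that number when the kind of energy changes? Beside the electronic energy stands the free energy, with its low modes treated after Grimme: each vibration's entropy lies between that of a harmonic oscillator and that of a free rotor, the softer the vibration the closer to the rotor, while zero-point energy and enthalpy stay harmonic. The same saddle point then carries a barrier of 21.5 kcal/mol in free energy (Grimme's treatment of low modes, 298 K, 1 atm) above the separated molecules. In free energy, the barrier from the separate molecules is 16.7 kcal/mol above its value in electronic energy.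

From where is the barrier counted? For two partners, two zeros are on offer. The second zero gives a barrier of 18.7 kcal/mol in electronic energy above the two partners' complex. The electronic barrier is 13.9 kcal/mol higher from the two partners' complex than from the separate molecules. In free energy, the second zero gives a barrier of 20.8 kcal/mol in free energy above the complex of both partners.

The step has a reaction energy of 1.6 kcal/mol in electronic energy between the minima at either end (a count that starts at the reactant complex). The potential imitates ωB97M-V in def2-TZVPD. A shift fitted to DFT on like steps lowered the energy of the saddle point by three tenths of a kcal/mol. The electronic energies contain no zero-point energy, while a hydrogen moves in this step. The drawing leaves out a hydrogen bond from a hydroxyl hydrogen of the substrate to a carbonyl oxygen of the propanal proline enamine, present at the saddle point.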